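`C[C@:5]1(c2ccccc2F)[CH2:3][C:7](=O)[O:4]1`

What does this step do to the molecule on the left, and how much does its barrier depend on the way the energy is calculated?

Start with what sits at the reacting atoms in the drawing: C5 carries a methyl group and a phenyl ring with fluorine at an ortho position, C3 is a methylene bonded to it, and C7 is a carbonyl carbon, in this reaction: `C[C@:5]1(c2ccccc2F)[CH2:3][C:7](=O)[O:4]1>>C[C:5](c1ccccc1F)=[CH2:3].O=[C:7]=[O:4]`. As drawn, from left to right, this step is a loss of carbon dioxide from a beta-lactone ([2+2] cycloreversion to an alkene).

The reactant `C[C@:5]1(c2ccccc2F)[CH2:3][C:7](=O)[O:4]1` holds a ring of four atoms. Walk round it: C5 is bonded to C3, C3 to C7, C7 to O4, and O4 back to C5. C5 is a stereocentre with four bonds to carbon and oxygen: to the methyl carbon, the aryl ring, C3 and O4. C3 bears two hydrogens and has no other substituent. C7 bears the carbonyl oxygen outside the ring, and O4 is the ring oxygen of the ester linkage. The fluorine stands on the aryl ring, on the carbon neighbouring the atom bonded to C5.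

Two ring bonds break in this step, C3-C7 and C5-O4, and these two share no atom. Of the other two ring bonds, C3-C5 rises to a double bond and O4-C7 rises to a double bond. The new alkene `[CH2:3]=[C:5](C)c1ccccc1F` has the methyl group and the aryl ring on C5, and C3 is now its terminal methylene. In `O=[C:7]=[O:4]`, C7 bears two doubly bonded oxygens, O4 and the former carbonyl oxygen.

Both barriers are electronic energies in the gas phase, counted from the reactant at its lowest located minimum, on geometries from B3LYP-D3(BJ)/def2-SVP. This step's barrier reads 39.9 kcal/mol at M06-2X/def2-TZVP and 39.9 kcal/mol at ωB97M-V/def2-TZVP, a move by 0.0 kcal/mol. Eight of ten of the 166 steps of its class computed alike show a move between -1.2 kcal/mol and 0.0 kcal/mol, with a median of -0.6 kcal/mol: this step lies at the upper edge of that span. For a next step of this class computed alike: add the class's median to the barrier at M06-2X/def2-TZVP and allow for 0.6 kcal/mol: so near the sum came to the barrier at ωB97M-V/def2-TZVP in eight of ten or more of these steps. This step's own sum, 39.3 kcal/mol, misses its barrier at ωB97M-V/def2-TZVP by 0.6 kcal/mol: within the allowance.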